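How do I work out what happens when this cyclopropyl compound meets this chlorinated aldehyde, and how high is its barrier?

Start with the ring of five reacting atoms at the saddle point of `C1CC1[C:2]#[N+:7][O-:1].O=C[C:9](Cl)=[CH2:6]>>O=C[C@@:9]1(Cl)[C:2](C2CC2)=[N:7][O:1][CH2:6]1`: it runs through C2, N7, O1, C6 and C9. Take the two partners one at a time and find those atoms in each. In the left-hand partner, C2 carries the cyclopropyl group and a triple bond to N7, and N7 carries O1. As drawn, N7 has a formal positive charge and O1 a formal negative one. This partner brings a chain of three atoms, with C2 and O1 as its ends. The other partner brings two atoms, C9 and C6, joined by a double bond. C6 is a methylene end, and C9 bears the chlorine and the aldehyde group.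

Now pair the ends as the product has them: C2 meets C9, and O1 meets C6. C2-C9 forms, and O1-C6 forms. C2-N7 drops to a double bond, and C9-C6 drops to a single bond. O1-N7 is a single bond in both drawings. Both formal charges are gone from the product, which holds a five-membered ring of C9, C2, N7, O1 and C6. C9 now has four different groups on it: the chlorine, the aldehyde group, C2 and C6. The cyclopropyl group and the aldehyde group come through unchanged as drawn. Both new bonds belong to the same step, and the calculation has the aldehyde carbonyl group s-cis to the reacting C9-C6 double bond in its transition state.

Energies are electronic, at B3LYP-D3(BJ)/def2-SVP; the barrier is counted from the complex of the two partners; each number in a solvent rests on single points at the gas-phase geometries and is set against the gas phase; 0.5 kcal/mol or less counts as about the same. The calculation finds a barrier of 13.9 kcal/mol in the gas phase. With the conductor-like model, acetonitrile raises the barrier by 0.5 kcal/mol; toluene raises it by 0.2 kcal/mol: both count as about the same as in the gas phase. With SMD, acetonitrile raises the barrier by 0.5 kcal/mol; toluene raises it by 0.6 kcal/mol: the first counts as about the same as in the gas phase. The conductor-like model and SMD lie within 0.5 kcal/mol of each other in the barrier, for each solvent. Charges are IAO charges. The labelled atoms are C2, N7 and O1 of the chain and C9 and C6 of the double bond, and at them C2-C9 and O1-C6 form, C2-N7 drops to a double bond and C9-C6 drops to a single bond. Signs aside, the labelled atoms bear 0.14 e less charge at the transition state than at the reactant end of the path. Take 100 steps computed alike whose labelled atoms bear over 0.10 e less charge, signs aside, at the transition state: acetonitrile in the conductor-like model lowers the barrier in 31 of them, leaves it about the same in 35 and raises it in 34; this step is among the 35 with about the same barrier; in SMD acetonitrile leaves this step's barrier about the same.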